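Start with the groups, as drawn: `CC[C:6](C(=O)OC)=[N+:1]=[N-:4].N#C[C:7]#[C:8]C#N>>CC[C@@:6]1(C(=O)OC)[N:1]=[N:4][C:8](C#N)=[C:7]1C#N`. C6, the diazo carbon of `CC[C:6](=[N+:1]=[N-:4])C(=O)OC`, carries an ethyl group and a methyl ester group, with the carbonyl carbon of the ester bonded straight to C6, and it has no hydrogen. Next to C6 stands N1, with a formal plus charge, and beyond N1 stands the terminal N4, with a formal minus charge. In `N#C[C:7]#[C:8]C#N`, C7 and C8 are the two carbons of the triple bond, and each bears one cyano group and nothing else. The two ends of this alkyne are alike as drawn. As drawn, from left to right, this step is a 1,3-dipolar cycloaddition of a diazo compound to an alkyne. Two bonds form, and each joins an end of the diazo unit to a carbon of the alkyne: C6-C7 is a new bond from the diazo carbon, and N4-C8 is a new bond from the terminal nitrogen. C6-N1 drops to a single bond. C7-C8 drops to a double bond. Between N1 and N4 the drawings have a double bond on each side, and the formal charges on these two atoms are gone in the product. No bond breaks and no atom leaves. The product has a new ring of five atoms, running C6, N1, N4, C8, C7. C6 now bears the ethyl group, the ester group, N1 and C7, four different groups, and it is drawn as a stereocentre of one configuration. C7 and C8 each keep their cyano group on the new ring double bond. Geometries from B3LYP-D3(BJ)/def2-SVP; on them electronic energies in the gas phase, barriers from the separated molecules. +2.0 kcal/mol: by so much this step's barrier moves from B3LYP-D3(BJ)/def2-SVP, 7.9 kcal/mol, to ωB97M-V/def2-TZVP, 9.9 kcal/mol. Eight of ten of the 226 steps of its class computed alike show a move between +2.8 kcal/mol and +6.4 kcal/mol, with a median of +3.7 kcal/mol: this step lies under the lower end of that span. Add the class's median to a barrier at B3LYP-D3(BJ)/def2-SVP: in eight of ten or more of these steps the sum lay within 2.7 kcal/mol of the barrier at ωB97M-V/def2-TZVP; on a next step of the class allow for as much. Held against this step: the sum, 11.6 kcal/mol, lies 1.7 kcal/mol from the barrier at ωB97M-V/def2-TZVP, 9.9 kcal/mol: inside the allowance.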